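`O=[C:8]1[CH2:4][C@@:9](c2ccccc2)(c2ccc(Br)cc2)[O:3]1>>O=[C:8]=[O:3].Brc1ccc([C:9](c2ccccc2)=[CH2:4])cc1`

`O=[C:8]1[CH2:4][C@:9](c2ccccc2)(c2ccccc2Cl)[O:3]1>>O=[C:8]=[O:3].Clc1ccccc1[C:9](c1ccccc1)=[CH2:4]`

The two reactions drawn here belong to one class: read from left to right, each is a loss of carbon dioxide from a beta-lactone ([2+2] cycloreversion to an alkene).

The 4-bromophenyl member and the 2-chlorophenyl member share one reacting core. Each reactant is a four-membered ring of three carbons and one oxygen, a cyclic ester with its carbonyl group in the ring. Going round the ring as labelled, the carbonyl carbon C8 is joined to the methylene carbon C4, C4 to the quaternary carbon C9, C9 to the ring oxygen O3, and O3 back to C8. Two bonds break in each reaction, C4-C8 and C9-O3, and the drawing shows no bond forming between atoms that were unbonded. C4-C9 rises to a double bond, and O3-C8 rises to a double bond as well. C9 carries two aryl substituents in each reactant, and one of them, a phenyl ring, is common to both members. The one group that differs is the other aryl substituent on C9. The 4-bromophenyl member has bromine on the aryl carbon opposite the point of attachment; the 2-chlorophenyl member has chlorine on the aryl carbon adjacent to the point of attachment. This group sits directly on C9, a reacting atom, and each halogen stands on the aryl ring, off the reacting atoms. Both reactions give carbon dioxide, built from C8, O3 and the carbonyl oxygen. The other product is an alkene of C4 and C9: C4 is a methylene end, and C9 bears the phenyl ring and the 4-bromophenyl or 2-chlorophenyl group of its member.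

Gaps of 1.0 kcal/mol or less are left uncalled; all barriers here are electronic energies from one level, B3LYP-D3(BJ)/def2-SVP; the two barriers have the same kind of zero: the reactant at its lowest located minimum; one set of geometries, from the gas phase, serves both media.

The 4-bromophenyl member comes to a barrier of 27.2 kcal/mol in the gas phase, the 2-chlorophenyl member to one of 30.9 kcal/mol; between the two lies a gap of 3.7 kcal/mol, the 4-bromophenyl member being the lower.

The 4-bromophenyl member's barrier stands at 20.4 kcal/mol and the 2-chlorophenyl member's at 23.5 kcal/mol in a conductor-like polarizable continuum model of acetonitrile; the gap is 3.1 kcal/mol, and the lower barrier is the 4-bromophenyl member's.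

Between the gas phase and the conductor-like model of acetonitrile the two barriers move by -6.8 kcal/mol (the 4-bromophenyl member) and -7.4 kcal/mol (the 2-chlorophenyl member); the gap, the 2-chlorophenyl member's barrier less the 4-bromophenyl member's, goes from +3.7 kcal/mol to +3.1 kcal/mol: a move of 0.6 kcal/mol.

With 196 pairs of 106 reactions of this class counted, by size, the median move is 4.3 kcal/mol for a barrier and 1.4 kcal/mol for a gap, and eight gaps of ten move by 3.1 kcal/mol or less; counted over the 151 pairs whose gap is called in the gas phase: the same order in the conductor-like model of acetonitrile in 140, the other order in none, too close to call in 11; this pair is among those counted.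

If a further pair of this class is in question, carry the gap over from the gas phase to the conductor-like model of acetonitrile unchanged and allow 3.1 kcal/mol, which covers eight cases of ten; a barrier by itself moves by 4.3 kcal/mol in the median, at least twice as far as a gap (1.4 kcal/mol); these numbers are on the change of medium alone, not on how true the continuum model is.

The gap of this pair moves by 0.6 kcal/mol, which lies within the 3.1 kcal/mol that covers eight cases of ten; the pair's order holds: the 4-bromophenyl member has the lower barrier in the gas phase and in the conductor-like model of acetonitrile.

How often such an estimate holds was counted on some computed cases of the class; for further cases it may hold less often.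

On the same geometries the more reliable ωB97M-V/def2-TZVP gives gas-phase barriers of 34.8 kcal/mol for the 4-bromophenyl member and 38.3 kcal/mol for the 2-chlorophenyl member.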